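`O=[C:9]([CH:7]=[N+:6]=[N-:1])[CH2:4]c1ccoc1`

The question is which bonds the step below makes and breaks, between which labelled atoms, and what margin belongs to a further step of its class. C9 is a carbonyl carbon, and its two carbon neighbours are C7 and C4. C7 carries one hydrogen and ends a diazo group, with a formal positive charge on N6 and a formal negative charge on N1. C4 is a methylene carbon that links C9 to a furan ring. The furan ring has five ring atoms, one of them oxygen, and its substituent stands on the ring carbon two bonds from that oxygen. The reaction as drawn is `O=[C:9]([CH:7]=[N+:6]=[N-:1])[CH2:4]c1ccoc1>>[N:1]#[N:6].O=[C:9]=[CH:7][CH2:4]c1ccoc1`. The step drawn here, read from left to right, is a Wolff rearrangement. The left side is one molecule, the diazo ketone `[N-:1]=[N+:6]=[CH:7][C:9](=O)[CH2:4]c1ccoc1`. The right side is two molecules, dinitrogen `[N:1]#[N:6]` and the ketene `O=[C:9]=[CH:7][CH2:4]c1ccoc1`. C7-N6 breaks, and N1 and N6 leave as dinitrogen, joined by a triple bond where the reactant has a double bond. C4-C9 breaks as well. C4-C7 forms, and it is the one new bond between atoms that were apart in the reactant. C9-C7 rises to a double bond. C9 in the ketene has two double bonds, one to oxygen and one to C7, and the right side carries no formal charges.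

The geometries come from B3LYP-D3(BJ)/def2-SVP and stay the same at both levels; each reaction energy is taken between the separate, relaxed molecules of the two sides; electronic energies in the gas phase are used throughout. This step's reaction energy reads -23.7 kcal/mol at B3LYP/def2-SVP and -20.9 kcal/mol at B3LYP-D3(BJ)/def2-SVP, a shift of +2.8 kcal/mol. For this class (110 counted steps), the median shift is +3.0 kcal/mol and eight of ten fall between +2.1 kcal/mol and +3.8 kcal/mol; this step is among those counted and lies inside that span. For a further step in this class, add 3.0 kcal/mol to its reaction energy at B3LYP/def2-SVP to estimate the one at B3LYP-D3(BJ)/def2-SVP, with a margin of 0.9 kcal/mol (how far that span reaches from its median); such a margin covers the move from one level to the other and says nothing of the error left at the second. Worked on this step, -23.7 kcal/mol plus 3.0 kcal/mol makes -20.7 kcal/mol; the calculation at B3LYP-D3(BJ)/def2-SVP has -20.9 kcal/mol, 0.2 kcal/mol away, inside the margin. B3LYP-D3(BJ)/def2-SVP puts this step's reaction energy too high: on the same geometries ωB97M-V/def2-TZVP gives -32.1 kcal/mol.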